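The reaction as drawn, `C[C:8](=[CH2:1])[CH:3]=[O:9].C1[CH:5]=[CH:2]1>>C[C:8]1=[CH:3][O:9][C@H:2]2C[C@H:5]2[CH2:1]1`, has a methyl group on C8 of the aldehyde and a ring methylene bonded to both C5 and C2 of the three-membered ring. The step drawn here, read from left to right, is a hetero-Diels-Alder reaction of a heterodiene with an alkene. The heterodiene is methacrolein, `[CH2:1]=[C:8](C)[CH:3]=[O:9]`, whose chain of four atoms runs from the methylene end C1 through C8 and C3 to the carbonyl oxygen O9; C3 bears one hydrogen. The alkene is cyclopropene, `[CH:2]1=[CH:5]C1`, whose double bond joins C5 and C2, each with one hydrogen. On the product side stands `C[C:8]1=[CH:3][O:9][C@H:2]2C[C@H:5]2[CH2:1]1`, with a six-membered ring of C1, C8, C3, O9, C2 and C5, fused at C5 and C2 to a three-membered carbon ring. The new bond C1-C5 forms at the methylene end, and the new bond O9-C2 forms at the carbonyl oxygen. C1-C8 drops to a single bond, C3-O9 drops to a single bond, C5-C2 drops to a single bond, and C8-C3 rises to a double bond. Each reaction energy is taken between the separate, relaxed molecules of the two sides; all energies are electronic energies in the gas phase; both levels are run on one set of geometries, from B3LYP-D3(BJ)/def2-SVP. This step's reaction energy reads -54.9 kcal/mol at B3LYP-D3(BJ)/def2-SVP and -47.9 kcal/mol at B3LYP-D3(BJ)/def2-TZVP: the reaction energy shifts by +7.0 kcal/mol. Over 174 counted steps of this class, the median shift is +7.1 kcal/mol, with eight of ten between +6.6 kcal/mol and +7.9 kcal/mol; among those counted, this step lies inside that span. Given a further step of the class, the reaction energy at B3LYP-D3(BJ)/def2-TZVP is estimated as the one at B3LYP-D3(BJ)/def2-SVP plus 7.1 kcal/mol, usually to within 0.8 kcal/mol, that span's farthest reach from its median; what the margin covers is the shift's spread among the counted steps, not the error of either level. On this step: -54.9 kcal/mol plus 7.1 kcal/mol gives -47.8 kcal/mol; at B3LYP-D3(BJ)/def2-TZVP the calculation gives -47.9 kcal/mol, a gap of 0.1 kcal/mol, inside the margin.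

How often such an estimate holds was counted on some computed cases of the class; for further cases it may hold less often.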